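What can be known before any energy is at hand? Only what the drawing shows. The nitrone `CC[N+:1](=[CH2:7])[O-:3]` has an ethyl group on N1, C7 carries hydrogens alone, and O3 is the other reacting end. The alkene `CC(C)/[CH:6]=[CH:5]\C` has a methyl group on C5 and an isopropyl group on C6, and the two groups are drawn cis across the double bond.

Which bonds have to change? Each end of the nitrone needs a partner on the alkene, and there are two ways to pair them. In one orientation C7-C5 and O3-C6 form, as drawn in `CC[N+:1](=[CH2:7])[O-:3].CC(C)/[CH:6]=[CH:5]\C>>CC[N:1]1[CH2:7][C@H:5](C)[C@H:6](C(C)C)[O:3]1`. In the other C7-C6 and O3-C5 form, as drawn in `CC[N+:1](=[CH2:7])[O-:3].CC(C)/[CH:6]=[CH:5]\C>>CC[N:1]1[CH2:7][C@@H:6](C(C)C)[C@@H:5](C)[O:3]1`. Either way C7-N1 drops to a single bond, and C5-C6 drops to a single bond. Each orientation can also be approached endo or exo, with methyl as the reference group. That gives four paths from the same pair of molecules: the endo methyl-bearing carbon at carbon path, the exo methyl-bearing carbon at oxygen path, the endo methyl-bearing carbon at oxygen path and the exo methyl-bearing carbon at carbon path. The endo methyl-bearing carbon at carbon path ends at `CCN1C[C@H](C)[C@H](C(C)C)O1`, the exo methyl-bearing carbon at carbon path ends at `CCN1C[C@@H](C)[C@@H](C(C)C)O1`, and both paths with the methyl-bearing carbon at oxygen end at `CCN1C[C@@H](C(C)C)[C@@H](C)O1`. The first two of these products are mirror images, but the hand drawn is arbitrary, as each path gives both enantiomers of its product.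

What might set the four apart, judging from structure alone? The forecaster reasoned that the alkene was electron rich. It reasoned that O3 would go to C6 because that carbon would better bear positive character. It argued that the forming bond to oxygen would tolerate the isopropyl group better than the forming bond to C7. The forecaster thought that both paths with C5 at carbon would lie below their oxygen regioisomers. It thought that exo would be favoured in both orientations because the alkene would offer nothing unsaturated to repay the endo cost. The forecaster judged that the endo cost would be smaller than the cost of placing isopropyl at C7.

What follows is electronic energy at ωB97M-V/def2-TZVP on geometries from B3LYP-D3(BJ)/def2-SVP in the gas phase, with each barrier counted from the separated molecules, wherever nothing else is named. The blind forecast that the barriers would rise in the order the exo methyl-bearing carbon at carbon path, the endo methyl-bearing carbon at carbon path, the exo methyl-bearing carbon at oxygen path and the endo methyl-bearing carbon at oxygen path does not hold: in rising order of the barrier in electronic energy above the separated molecules at ωB97M-V/def2-TZVP//B3LYP-D3(BJ)/def2-SVP in the gas phase: the exo methyl-bearing carbon at carbon path, 12.5 kcal/mol; the exo methyl-bearing carbon at oxygen path, 13.8 kcal/mol; the endo methyl-bearing carbon at carbon path, 15.0 kcal/mol, and the endo methyl-bearing carbon at oxygen path, 15.5 kcal/mol, about the same.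

Barriers alone say nothing about the inside of a transition state, and a yardstick is needed for that: the charges are IAO charges and the bond orders are of Wiberg's kind, in the IAO basis, at B3LYP-D3(BJ)/def2-SVP. The transition state is early in all four paths. What does that mean bond by bond? Start with the first named path: C7-C5 has made 42% of its change in bond order at the transition state of the endo methyl-bearing carbon at carbon path, and O3-C6 has made 34% of its change in bond order. Does a switch of orientation and approach alter this? Here C7-C6 has made 40% of its change in bond order at the transition state of the exo methyl-bearing carbon at oxygen path, and O3-C5 has made 35% of its change in bond order. What of the endo approach in that same orientation? There C7-C6 has made 42% of its change in bond order at the transition state of the endo methyl-bearing carbon at oxygen path, and O3-C5 has made 36% of its change in bond order. One path remains: C7-C5 has made 41% of its change in bond order at the transition state of the exo methyl-bearing carbon at carbon path, and O3-C6 has made 33% of its change in bond order.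

Now the pair that differs in orientation alone, with exo on both sides. The barrier in electronic energy above the separated molecules at ωB97M-V/def2-TZVP//B3LYP-D3(BJ)/def2-SVP in the gas phase of the exo methyl-bearing carbon at carbon path lies 1.3 kcal/mol below that of the exo methyl-bearing carbon at oxygen path. The exo methyl-bearing carbon at carbon path is favoured over the exo methyl-bearing carbon at oxygen path, of the paths computed. And the pair that shares one orientation, endo against exo? The barrier in electronic energy above the separated molecules at ωB97M-V/def2-TZVP//B3LYP-D3(BJ)/def2-SVP in the gas phase of the exo methyl-bearing carbon at carbon path lies 2.5 kcal/mol below that of the endo methyl-bearing carbon at carbon path. What spread do all four cover? The series has a range of 3.0 kcal/mol between the lowest and the highest value of the barrier in electronic energy above the separated molecules at ωB97M-V/def2-TZVP//B3LYP-D3(BJ)/def2-SVP in the gas phase in the series.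

Where does charge stand on the alkene carbons in the two exo paths? The one with the methyl-bearing carbon at oxygen brings a charge of -0.18 e on C6 at the transition state of the exo methyl-bearing carbon at oxygen path beside a charge of -0.07 e on C5. The one with the methyl-bearing carbon at carbon brings a charge of -0.16 e on C5 at the transition state of the exo methyl-bearing carbon at carbon path beside a charge of -0.07 e on C6.

What remains to be asked concerns the far end of each path, the products. In rising order of the reaction energy in electronic energy between the separate, relaxed molecules of the two sides at ωB97M-V/def2-TZVP//B3LYP-D3(BJ)/def2-SVP in the gas phase: the endo methyl-bearing carbon at carbon path, -36.0 kcal/mol, and the exo methyl-bearing carbon at carbon path, -35.6 kcal/mol, about the same; the endo methyl-bearing carbon at oxygen path, -34.4 kcal/mol, and the exo methyl-bearing carbon at oxygen path, -34.4 kcal/mol, about the same. The small gap between the mirror-image products of the first pair can only come from the conformers computed. Does the reaction energy go along with the barrier here?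

Among the four paths, in two of the three pairs that differ in both, the lower barrier in electronic energy above the separated molecules at ωB97M-V/def2-TZVP//B3LYP-D3(BJ)/def2-SVP in the gas phase goes with the lower reaction energy between the separate, relaxed molecules of the two sides, in the other one with the higher: the two do not go one way together; in two further pairs the barrier differs though the reaction energy does not.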